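What changes in this step, bond by bond, and how high is its barrier?

Start with what sits at the reacting atoms, in the reaction as drawn: `C[C@@:8]1([C:3](=O)c2c(F)c(F)c(F)c(F)c2F)[CH:9]=[CH:5][CH:4]=[CH:6]1>>C[C:8]1=[CH:6][CH:4]=[CH:5][C@H:9]1[C:3](=O)c1c(F)c(F)c(F)c(F)c1F`. C8 is a ring carbon with four bonds to carbon: one to a methyl group, one to C3 of the acyl group, and one each to its ring neighbours C9 and C6. C3 is a carbonyl carbon, and beyond its oxygen it bears a pentafluorophenyl ring. C9 and C6 each carry one hydrogen, as do C4 and C5, the other two atoms of the five-membered ring. The reactant's ring has its two double bonds at C9-C5 and C4-C6.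

The step drawn here, read from left to right, is a [1,5]-sigmatropic shift of an acyl group around a cyclopentadiene ring.

Now follow the acyl group, starting from the bond that holds it. C3-C8 breaks, and C3-C9 forms, joining the carbonyl carbon to the ring neighbour of its old site. The acyl group keeps its oxygen and its fluorinated ring throughout. In the same step the ring's bonds change their places: C8-C6 rises to a double bond, and C5-C4 rises to a double bond, while C9-C5 drops to a single bond, and C4-C6 drops to a single bond. New in the product are these two double bonds and the acyl group on C9, which now bears that group and one hydrogen, with single bonds to C8 and C5. C8 keeps its methyl group and is now a doubly bonded ring carbon.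

Geometries from B3LYP-D3(BJ)/def2-SVP; on them electronic energies in the gas phase, barriers from the reactant at its lowest located minimum. This step's barrier reads 18.1 kcal/mol at B3LYP-D3(BJ)/def2-SVP and 18.7 kcal/mol at B3LYP-D3(BJ)/def2-TZVP, a move by +0.6 kcal/mol. Its class, 60 steps computed alike, has a median of +0.3 kcal/mol for that change, with eight of ten from -0.4 kcal/mol to +1.1 kcal/mol: this step lies inside that span. A small median move, +0.3 kcal/mol: on a next step of this class computed alike allow for 0.8 kcal/mol around the barrier at B3LYP-D3(BJ)/def2-SVP with the median added: so near the sum came to the barrier at B3LYP-D3(BJ)/def2-TZVP in eight of ten or more of these steps. On this step itself 18.1 kcal/mol with the median added gives 18.4 kcal/mol, 0.3 kcal/mol from the 18.7 kcal/mol at B3LYP-D3(BJ)/def2-TZVP: within that allowance.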